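The question is which bonds break and which change their order in `C[Si](C)(C)[C:7]1=[CH:9][C@H:4](C)[C:8](=[O:2])[CH2:1]1>>C[Si](C)(C)[C:7](/[CH:9]=[CH:4]\C)=[CH2:1].[C-:8]#[O+:2]`, and what barrier this step has. As drawn, from left to right, this step is a cheletropic loss of carbon monoxide from a cyclic ketone to a diene.

C4-C8 and C1-C8 are the two bonds that have to break, and no bond forms between atoms that are apart in the reactant. Each of these two bonds joins C8 to a ring neighbour, so C8 leaves the ring with O2 as one molecule. The reactant `C[C@H:4]1[CH:9]=[C:7]([Si](C)(C)C)[CH2:1][C:8]1=[O:2]` is a five-membered ring of C1, C7, C9, C4 and C8. C8 is the carbonyl carbon and bears O2. C1 is a methylene carbon between C8 and C7. C4 is a stereocentre between C8 and C9, and it bears a methyl group and one hydrogen. C7 and C9 are the two ends of the ring double bond: C7 bears the trimethylsilyl group, and C9 bears one hydrogen.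

Three carbon-carbon bonds of the ring change their order. C4-C9 rises to a double bond. C7-C1 rises to a double bond. C9-C7 drops to a single bond. C8-O2 is a double bond in the ketone and a triple bond in the carbon monoxide `[C-:8]#[O+:2]`, drawn with a formal negative charge on C8 and a formal positive charge on O2. No hydrogen changes its place: C1 keeps two, and C4 and C9 keep one each.

The other product is the open-chain diene `[CH2:1]=[C:7](/[CH:9]=[CH:4]\C)[Si](C)(C)C`. Its C1 is a methylene end, its C7 bears the trimethylsilyl group, and its C4 bears the methyl group, drawn cis to C7 across the C4-C9 double bond.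

On geometries from B3LYP-D3(BJ)/def2-SVP throughout: electronic energies in the gas phase, with barriers from the reactant at its lowest located minimum. 56.8 kcal/mol at B3LYP-D3(BJ)/def2-SVP, 53.4 kcal/mol at B3LYP-D3(BJ)/def2-TZVP: this step's barrier moves by -3.4 kcal/mol between the two. The class's own record, 378 steps computed alike: a median move of -3.5 kcal/mol, eight of ten from -4.0 kcal/mol to -2.7 kcal/mol: this step lies inside that span. The barrier at B3LYP-D3(BJ)/def2-SVP with the class's median added came within 0.8 kcal/mol of the barrier at B3LYP-D3(BJ)/def2-TZVP in eight of ten or more of these steps: allow for as much on a next step of the class. For this step the sum is 53.3 kcal/mol and the barrier at B3LYP-D3(BJ)/def2-TZVP 53.4 kcal/mol: 0.1 kcal/mol apart, within the allowance.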